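I start with the groups on the reacting atoms. In `c1ccc([CH:7]=[N+:6]=[N-:3])cc1`, C7 carries a phenyl ring and one hydrogen. It is double-bonded to N6, and N3 stands at the end of the chain. In `CN(C)[C:1]#[N:2]`, C1 carries a dimethylamino group and is triple-bonded to N2. The drawn product is `CN(C)[C:1]1=[N:2][N:3]=[N:6][C@H:7]1c1ccccc1`.

I pair the ends. C7-C1 forms. N3-N2 forms. That makes two new bonds, and the product has a ring of five atoms: C1, N2, N3, N6 and C7. C7-N6 drops to a single bond. C1-N2 is drawn triple on the left and double on the right. The phenyl ring stays on C7, and the dimethylamino group stays on C1. As drawn, from left to right, this step is a 1,3-dipolar cycloaddition of a diazo compound to a nitrile. At the saddle point, the reacting atoms form a ring of five atoms.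

The saddle point and the minima on both sides were optimised at B3LYP-D3(BJ)/def2-SVP, in gas phase. Every other level is a single point on those geometries. That leaves me three questions. How high is the barrier at the geometry's own level? What does each other level give? How far does each one stand from the geometry's own level? The level is B3LYP-D3(BJ)/def2-SVP in the gas phase and the energies are given in electronic energy, unless something else is named; a barrier is counted from the separated molecules.

I begin with the level that found the structures, where the calculation gives a barrier in electronic energy above the separated molecules at B3LYP-D3(BJ)/def2-SVP in the gas phase that comes to 19.7 kcal/mol. Now I take the other levels in turn, by name. Next stands a barrier in electronic energy above the separated molecules at B3LYP/def2-SVP//B3LYP-D3(BJ)/def2-SVP in the gas phase that comes to 28.4 kcal/mol. After that I write down a barrier in electronic energy above the separated molecules at PBE0-D3(BJ)/def2-TZVP//B3LYP-D3(BJ)/def2-SVP in the gas phase that comes to 21.1 kcal/mol. The calculation also has a barrier in electronic energy above the separated molecules at ωB97X-D/def2-SVP//B3LYP-D3(BJ)/def2-SVP in the gas phase that comes to 22.4 kcal/mol. My last entry is a barrier in electronic energy above the separated molecules at ωB97M-V/def2-TZVP//B3LYP-D3(BJ)/def2-SVP in the gas phase that comes to 22.6 kcal/mol.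

Now the two ends of the step, in the same order. The geometry's own level yields a reaction energy of -20.3 kcal/mol in electronic energy between the separate, relaxed molecules of the two sides at B3LYP-D3(BJ)/def2-SVP in the gas phase. Next stands a reaction energy of -12.1 kcal/mol in electronic energy between the separate, relaxed molecules of the two sides at B3LYP/def2-SVP//B3LYP-D3(BJ)/def2-SVP in the gas phase. After that I write down a reaction energy of -26.3 kcal/mol in electronic energy between the separate, relaxed molecules of the two sides at PBE0-D3(BJ)/def2-TZVP//B3LYP-D3(BJ)/def2-SVP in the gas phase. The calculation also has a reaction energy of -26.6 kcal/mol in electronic energy between the separate, relaxed molecules of the two sides at ωB97X-D/def2-SVP//B3LYP-D3(BJ)/def2-SVP in the gas phase. My last entry is a reaction energy of -24.1 kcal/mol in electronic energy between the separate, relaxed molecules of the two sides at ωB97M-V/def2-TZVP//B3LYP-D3(BJ)/def2-SVP in the gas phase.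

That leaves the shifts in the barrier, again in the same order. The dispersion term gets a line of its own. At B3LYP-D3(BJ)/def2-SVP, in electronic energy, the D3(BJ) dispersion term lowers the barrier, counted from the separated molecules, by 8.7 kcal/mol. I turn to the remaining levels. Going from B3LYP-D3(BJ)/def2-SVP to PBE0-D3(BJ)/def2-TZVP//B3LYP-D3(BJ)/def2-SVP, in electronic energy in the gas phase, raises the barrier, counted from the separated molecules, by 1.4 kcal/mol. Next, going from B3LYP-D3(BJ)/def2-SVP to ωB97X-D/def2-SVP//B3LYP-D3(BJ)/def2-SVP, in electronic energy in the gas phase, raises the barrier, counted from the separated molecules, by 2.7 kcal/mol. And for my last entry, going from B3LYP-D3(BJ)/def2-SVP to ωB97M-V/def2-TZVP//B3LYP-D3(BJ)/def2-SVP, in electronic energy in the gas phase, raises the barrier, counted from the separated molecules, by 2.9 kcal/mol.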